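Which bonds have to be made and broken in `C[C:7](=[CH2:4])[N-:6][N+:9]#[C:1]C>>C[C:7]1=[N:6][N:9]=[C:1](C)[CH2:4]1`, and what does each reacting atom carry on either side of the arrow?

As drawn, from left to right, this step is a 1,5-electrocyclisation of an N-vinyl nitrile imine.

One bond has to be made: C1-C4 forms. No bond has to be broken outright, and the remaining changes are changes of bond order. C1-N9 drops to a double bond from the triple bond of the reactant. C7-C4 drops to a single bond. N6-C7 rises to a double bond. N6-N9 is drawn as a single bond in both structures.

The reactant `[CH2:4]=[C:7](C)[N-:6][N+:9]#[C:1]C` is one open-chain molecule, and its five reacting atoms lie along that chain in the sequence C4, C7, N6, N9, C1. C4 is the terminal methylene group, with two hydrogens and a double bond to C7. C7 bears a methyl group and stands between C4 and N6. N6 carries the formal negative charge and has no hydrogen; its two neighbours are C7 and N9. N9 carries the formal positive charge and has no substituent beyond N6 and C1. C1, at the other end of the reacting chain, bears a methyl group and is triply bonded to N9. The two formal charges cancel, and the molecule as a whole is neutral.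

What is new in the product `C[C:7]1=[N:6][N:9]=[C:1](C)[CH2:4]1` is a five-membered ring of three carbons and two nitrogens, drawn with no formal charge on any atom. C4 is now a ring methylene group standing between C1 and C7, each of which still bears its methyl group. N6 and N9 bear no hydrogen and no substituent outside the ring. No hydrogen changes its place in this step.

B3LYP-D3(BJ)/def2-SVP for energies, geometries and harmonic frequencies alike, an ideal gas at 298.15 K and 1 atm; in this class one molecule passes through the saddle point, and barriers count from the reactant at its lowest located minimum. From electronic to Gibbs free energy a barrier adds three changes: zero-point energy, thermal enthalpy, and entropy times minus the temperature. A correction of +0.1 kcal/mol leads from 17.7 kcal/mol in electronic energy to 17.8 kcal/mol in free energy. The entropy term alone comes to +1.5 kcal/mol: a single molecule keeps its translation and nearly all its rotation on the way to the saddle point. 99 reactions counted for the class: a median correction of +0.7 kcal/mol, four in five between -0.1 kcal/mol and +1.2 kcal/mol; here it lies inside that range. For a further reaction of the class: its electronic barrier plus 0.7 kcal/mol, margin 0.8 kcal/mol: enough in at least four of five counted reactions. Here: 17.7 kcal/mol plus 0.7 kcal/mol makes 18.4 kcal/mol, against 17.8 kcal/mol computed: 0.6 kcal/mol apart, inside the margin.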